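How high is the barrier when an aryl amide turns about the bond between its carbonyl carbon and its nitrogen? The neural network potential OrbMol v2 provided geometries and energies. The question is put here to a pair of drawings. The first is `c12ccc[c:2](c1cccc2)[NH:4][C:1](=[O:5])[CH2:6]N(Cc1ccccc1)Cc1occc1`, case A, where the axis is C1-N4. The second is `[C:9]([C:10](=[O:7])[NH:13][c:11]1ccc(OC)cc1)(=[O:8])N1CCN(c2ccccc2)CC1`, case B, where the axis is C10-N13. At the moving part the drawings share one pattern: a carbonyl carbon bonded to a nitrogen that holds one hydrogen and one aromatic ring. The step, each time, is a rotation about the carbon-nitrogen bond of an N-aryl amide. They part at the remaining bond of that carbonyl carbon: C1 holds the methylene carbon C6, whereas C10 holds C9, itself a carbonyl carbon bearing O8. The rings on nitrogen also part ways, for C2 belongs to a naphthalene unit and C11 to a benzene ring with a methoxy group at the opposite corner. The molecules differ in more than the groups beside the axis. Beyond C6, case A has a tertiary amine bearing a benzyl group and a furan ring on a methylene link; beyond C9, case B has a piperazine ring that ends in a phenyl group. The potential was trained to match ωB97M-V in def2-TZVPD. Case A comes first. At the outset C2 of case A stands on the side of O5, and at the finish H4 does. A turn about C1-C6 of case A comes with the motion. N4-C2 of case A turns as well on the way. Barriers count from the starting form, in gas-phase electronic energy. The passage meets a 14.7 kcal/mol barrier for case A. One starting conformer of each molecule was followed. C1-N4 of case A reads 1.45 Å at the top, against 1.37 Å at the outset and 1.37 Å at the finish. The end minus the start of case A comes to 0.3 kcal/mol, and the two count as level. A single saddle point was located in each molecule, and others may exist. Case B then offers a feature absent from the first drawing: read along the bonds, a short path from H13 runs through N13, C10 and C9 to O8. C11 and H13 of case B trade places: C11 is on the side of O7 at the outset, H13 at the finish. The group joined through C11-N13 of case B turns as well. C10-C9 of case B turns as well on the way. Turning this amide demands a barrier of 23.1 kcal/mol for case B. C10-N13 of case B reads 1.44 Å at the top, against 1.34 Å at the outset and 1.36 Å at the finish. The contact H13···O8 of case B reads 3.8 Å at the top, against 2.0 Å at the outset and 4.1 Å at the finish. The second minimum of case B sits 4.8 kcal/mol above the first. Case A passes over a barrier 8.4 kcal/mol lower than that of case B.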